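Start with what sits on the reacting atoms in `[BH3-:7][NH3+:6].Fc1ccccc1[N:8]=[CH2:1]>>[BH2:7][NH2:6].Fc1ccccc1[NH:8][CH3:1]`. What do you see on the left? B7 and N6 are bonded to each other, with a formal minus charge on B7 and a formal plus charge on N6. B7 carries three hydrogens, and H7 names the one that moves. N6 also carries three hydrogens, and H6 names the one that moves. Neither atom bears a carbon group. And the other molecule? C1 is a methylene end: two hydrogens and a double bond to N8. N8 carries no hydrogen as drawn, and its other neighbour is a benzene ring. That ring has six carbons, and a fluorine stands on the ring carbon right next to the one bonded to N8. So the one group beyond hydrogen on the reacting atoms of the imine is this fluorinated ring on N8.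

The step drawn here, read from left to right, is a transfer of two hydrogens from an amine borane to an imine.

Which hydrogen goes where? Follow the two hydrogens across the arrow. H6 starts on N6 and ends on N8: H6-N6 breaks and H6-N8 forms. H7 starts on B7 and ends on C1: B7-H7 breaks and H7-C1 forms. That gives you two new bonds and two broken ones, all in the same step, and both named hydrogens end up on the imine. What becomes of the double bond between carbon and nitrogen? C1-N8 drops to a single bond. On the right, C1 is now a methyl carbon, with its two original hydrogens and the former H7. N8 carries the former H6, C1 and the ring, which makes it the nitrogen of a secondary amine. No bond of the ring or to its fluorine changes. And what remains of the boron-nitrogen molecule? B7 and N6 are still bonded, each with two hydrogens, and the drawing shows no formal charges on them. You now have the four atoms that take up or give off a hydrogen: B7, N6, C1 and N8.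

Energies are electronic, at B3LYP-D3(BJ)/def2-SVP in the gas phase, counted from the complex of the two partners; how far a bond has come means the share made of its change in Wiberg bond order between the path's two ends. 12.6 kcal/mol is the barrier, -29.9 kcal/mol the reaction energy. At the saddle point H6-N8 measures 1.47 Å (bond order 0.30), H7-C1 measures 1.44 Å (bond order 0.40), H6-N6 measures 1.15 Å (bond order 0.60) and B7-H7 measures 1.37 Å (bond order 0.54). On the mean the four forming and breaking bonds have come 35% of their way at the saddle point; the 57 steps of its class computed alike show a median of 38%, eight of ten between 36% and 41%: this step lies at the lower edge of that span, within a point of its end. Halved at the median of their reaction energies, -19.8 kcal/mol, these steps show a median of 39% at the saddle points of the more downhill half and of 38% in the other half: within a point of each other: in this class the two halves do not part; this step is of the more downhill half. Beside two other classes computed alike, from the most downhill on, each with its median reaction energy and the median of how far the bonds have come at its saddle points: a 1,3-dipolar cycloaddition of an azimine to an alkyne, 383 steps: -50.3 kcal/mol, 30%; this step's class, 57 steps: -19.8 kcal/mol, 38%; a Cope rearrangement, 509 steps: -2.0 kcal/mol, 49%. A next step of this step's class has 3 points to allow for around the class's median: eight of ten or more of its steps keep within that.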